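The first thought on seeing these structures goes to the acid proton and the aldehyde: `[CH:7](=[O:8])c1c(c2cc(ccc2oc1Nc1ccccc1)F)=O.[N:2]1(CCC[C@H]1C([OH:5])=O)[C:10]1=[CH:6]COCC1>>C1C/[C:10]([C@H:6](CO1)[C@@H:7]([OH:8])c1c(oc2ccc(F)cc2c1=O)Nc1ccccc1)=[N+:2]1\CCC[C@H]1C(=O)[O-:5]`. What happens here is an addition of a proline enamine to an aldehyde.

The substrate carries the aldehyde, with C7 doubly bonded to O8. The pyranone proline enamine carries the acid proton H5 on O5, and its N2 is bonded to C10, which is doubly bonded to C6. Two bonds form, C7-C6 and O8-H5, and H5-O5 breaks. N2-C10 becomes a double bond, while C10-C6 and O8-C7 each drop to a single bond. The product carries a positive charge on N2 and a negative charge on O5.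

The forecaster reasoned that the nucleophilic enamine carbon C6 would attack C7 while H5 moved across to O8. The forecaster argued that a separate alkoxide and iminium pair would be very costly in the gas phase. It concluded that carbon-carbon bond formation and proton delivery should occur in one cyclic event. The forecaster thought that a weak contact from the acid proton to O8 would lower the barrier. It reasoned that the electron-poor chromone ring should favour attack. It thought that the anilino group would temper this by pushing electron density toward the carbonyl groups. It expected addition to break the conjugation of the formyl group as well. The ring oxygen was thought to make the enamine slightly less nucleophilic. C6 should also be a somewhat hindered site. The forecaster judged from these points what the barrier should be.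

The forecaster expected C7-C6 to be well formed but long at the saddle point. It reasoned that the charge separation should need substantial bond formation before the proton was pulled across. It thought that O8 should grow more basic and that H5 should be in flight between the two oxygens, partly transferred and advancing toward the alcohol.

A neural network potential named OrbMol v2 provided both geometries and energies. Gas-phase electronic energy is meant, counted from the two partners' complex.

The computation shows a 21.1 kcal/mol barrier. The blind guess of 12.0 kcal/mol for the barrier ended up 9.1 kcal/mol too low. Next comes a 9.2 kcal/mol reaction energy, from one end of the path to the other. The start is one located arrangement of the partners, in one conformer, which need not be the lowest.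

Now to the bonds. Wiberg bond orders come from GFN2-xTB. On the enamine side, the saddle point shows a C10-C6 bond order of 1.29 at the transition state and an N2-C10 bond order of 1.42. On the aldehyde side it has an O8-C7 bond order of 1.30. The new carbon-carbon bond shows a C7-C6 bond order of 0.47. The product has C7-C6 of length 1.60 Å at the product end, and the saddle point has C7-C6 of length 1.95 Å in the transition structure. The guess of 2.02 Å for C7-C6 was 0.07 Å too long.

In the reactants, H5 sits on O5, with H5-O5 at 0.98 Å at the start of the path. The saddle point has H5-O5 of length 1.07 Å at the saddle point and an H5-O5 bond order of 0.60. On the far side of the proton stands an O8-H5 bond order of 0.23. The alcohol of the product has O8-H5 at 1.01 Å at the end of the path. For that same bond, the saddle point has O8-H5 measuring 1.38 Å in the transition structure. The forecast of 1.25 Å for O8-H5 proved 0.13 Å too short. The potential mimics ωB97M-V/def2-TZVPD. A correction fitted to DFT on steps of this kind lowered the energy of the saddle point by three tenths of a kcal/mol. Zero-point energy is not part of the electronic energies, while a hydrogen moves in this step. The drawing leaves out a hydrogen bond from a hydrogen on nitrogen of the substrate to O8, present at all three points.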